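In `C/[N:4]=[N+:6](\C)[N-:2]c1cccc(F)c1.Cl[C:3]#[CH:5]>>C[N:4]1[N:6](C)[N:2](c2cccc(F)c2)[C:3](Cl)=[CH:5]1` two bonds have to be made, N4-C5 and N2-C3, and two drawn multiple bonds, N4-N6 and C5-C3, each have to give up one bond.

As drawn, from left to right, this step is a 1,3-dipolar cycloaddition of an azimine to an alkyne.

What does the left-hand molecule bring? The azimine `C/[N:4]=[N+:6](\C)[N-:2]c1cccc(F)c1` is an open chain of three nitrogen atoms, with N6 in the middle and N4 and N2 at the ends. N4 carries a methyl group and is drawn with a double bond to N6. N6 carries the second methyl group and the formal positive charge. N2 is joined to N6 by a single bond and carries the formal negative charge and a phenyl ring. That ring has a fluorine atom meta to the carbon bonded to N2.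

What does the partner bring? The alkyne `[CH:5]#[C:3]Cl` has two carbon atoms, C3 and C5, joined by a triple bond. C3 bears the chlorine atom and C5 bears the hydrogen atom.

Which end of the chain meets which carbon? As drawn, N4, the end with the methyl group, bonds to C5, the carbon with the hydrogen atom. N2, the end with the aryl group, bonds to C3, the carbon with the chlorine atom.

What is new in the product? In `C[N:4]1[CH:5]=[C:3](Cl)[N:2](c2cccc(F)c2)[N:6]1C` the bonds N4-C5 and N2-C3 close a five-membered ring of three nitrogen atoms and two carbon atoms. N4-N6 drops to a single bond. C5-C3 drops to a double bond. The formal charges of the azimine are absent from the drawn product.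

The geometries come from B3LYP-D3(BJ)/def2-SVP; the barriers, electronic energies in the gas phase, count from the separated molecules. This step's barrier reads 17.0 kcal/mol at M06-2X/def2-TZVP and 15.7 kcal/mol at ωB97M-V/def2-TZVP, a move by -1.3 kcal/mol. Over 255 steps of the class, computed alike, that change has a median of -0.9 kcal/mol; its middle eight tenths run from -1.7 kcal/mol to -0.2 kcal/mol: this step lies inside that span. In eight of ten or more of these steps the class's median, added to the barrier at M06-2X/def2-TZVP, gave the barrier at ωB97M-V/def2-TZVP to within 0.8 kcal/mol: on a next step of the class computed alike allow for that much. Tried on this step: 16.1 kcal/mol expected, 15.7 kcal/mol found at ωB97M-V/def2-TZVP: off by 0.4 kcal/mol, inside the allowance.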